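`[CH:1]#[N+:7][O-:5].C[C:6]1=[CH:8]CCC1=O>>C[C@@:6]12C(=O)CC[C@@H:8]1[CH:1]=[N:7][O:5]2`

`[CH:1]#[N+:7][O-:5].COC(=O)[C:6]1=[CH:8]CCC1=O>>COC(=O)[C@:6]12C(=O)CC[C@H:8]1[CH:1]=[N:7][O:5]2`

As drawn, from left to right, either reaction is a 1,3-dipolar cycloaddition of a nitrile oxide to an alkene.

One swap separates the two drawings: the group on C6 is a methyl group in the methyl member and a methoxycarbonyl group, a methyl ester, in the methoxycarbonyl member. That group sits directly on C6, an atom that gains a bond in the cycloaddition. The nitrile oxide is the same in both: C1 carries one hydrogen and is triply bonded to N7, which bears the positive charge, and N7 is bonded to O5, which bears the negative charge. The other partner is a cyclopentenone in both members. Its five-membered ring holds the double bond C8-C6, with C8 carrying one hydrogen and C6 bonded directly to the ring ketone carbon. For both members, two bonds form: C1-C8 and O5-C6. C8-C6 drops to a single bond, and C1-N7 is drawn triple on the left and double on the right. No bond is drawn as breaking completely. Each product is a bicycle: an isoxazoline ring made of C1, N7, O5, C6 and C8, fused to the cyclopentanone along C6-C8. The ring ketone stays intact, and C6 still carries the methyl or methoxycarbonyl group.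

The kind of energy and the medium stay the same throughout: electronic energy, in the gas phase; each structure is the one optimised at B3LYP-D3(BJ)/def2-SVP, whatever the level of its energy; both members' barriers are counted from the separated molecules; a gap is called only where it is larger than 1.0 kcal/mol.

The barriers at B3LYP/def2-SVP are 16.7 kcal/mol for the methyl member and 14.7 kcal/mol for the methoxycarbonyl member; between the two lies a gap of 2.0 kcal/mol, the methoxycarbonyl member being the lower.

At B3LYP-D3(BJ)/def2-SVP the barrier is 10.1 kcal/mol for the methyl member and 7.8 kcal/mol for the methoxycarbonyl member, a gap of 2.3 kcal/mol with the methoxycarbonyl member as the lower.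

The change from B3LYP/def2-SVP to B3LYP-D3(BJ)/def2-SVP moves the methyl member's barrier by -6.6 kcal/mol and the methoxycarbonyl member's by -6.9 kcal/mol; the gap between the two, counted as the methoxycarbonyl member's barrier less the methyl member's, changes from -2.0 kcal/mol to -2.3 kcal/mol, by 0.3 kcal/mol.

For the 781 pairs counted in this class, which 884 reactions make up, a barrier's move has a median size of 7.6 kcal/mol, a gap's move one of 0.5 kcal/mol, and eight of ten gaps move by no more than 1.2 kcal/mol; counted over the 420 pairs whose gap is called at B3LYP/def2-SVP: the same order at B3LYP-D3(BJ)/def2-SVP in 353, the other order in 8, too close to call in 59; this pair is among those counted.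

As for a further pair of this class, the gap at B3LYP-D3(BJ)/def2-SVP is estimated as the gap at B3LYP/def2-SVP, plus or minus 1.2 kcal/mol in eight cases of ten; against a gap's 0.5 kcal/mol, a barrier's own median move is 7.6 kcal/mol: twice as much or more; what is counted is how the change of level carries through a pair, not the error of either level.

The gap of this pair moves by 0.3 kcal/mol, which lies within the 1.2 kcal/mol of eight in ten; the pair's order holds: the methoxycarbonyl member has the lower barrier at B3LYP/def2-SVP and at B3LYP-D3(BJ)/def2-SVP.

How often such an estimate holds was counted on some computed cases of the class; for further cases it may hold less often.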